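`O=c1o[cH:5][cH:2][cH:3][cH:8]1.O=[N+]([O-])c1ccc([C:4]#[CH:1])cc1>>O=C1O[C@H:5]2[CH:2]=[CH:3][C@@H:8]1[C:4](c1ccc([N+](=O)[O-])cc1)=[CH:1]2`

`O=c1o[cH:5][cH:2][cH:3][cH:8]1.[CH:4]#[CH:1]>>O=C1O[C@H:5]2[CH:2]=[CH:3][C@@H:8]1[CH:4]=[CH:1]2`

The two reactions drawn here belong to one class: read from left to right, each is a Diels-Alder reaction of a 2-pyrone with an alkyne.

The single change between the two structures stands on C4 of the alkyne: the 4-nitrophenyl member carries a 4-nitrophenyl group there, and the hydrogen member carries a hydrogen atom. C4 is one of the two carbons of the triple bond and gains a bond in the reaction, which places the varied group directly on a reacting atom. Within the 4-nitrophenyl group, the nitro group stands on the benzene ring para to the ring carbon bonded to C4. The other alkyne carbon, C1, bears a hydrogen atom in both members, and the alkyne of the hydrogen member is acetylene. The partner in both members is a pyrone, a six-membered ring made of the ring oxygen, the carbonyl carbon and the four carbons C5, C2, C3 and C8. C5 is bonded to the ring oxygen, and C8 to the carbonyl carbon. Two new bonds form, C8-C4 and C5-C1, and no bond breaks as drawn. C4-C1 drops to a double bond, C8-C3 and C2-C5 drop to single bonds, and C3-C2 rises to a double bond. Each product is a bicyclic lactone. Its bridgeheads, C5 and C8, are linked by three bridges: the C3-C2 double bond, the C4-C1 double bond, and the ester oxygen with the carbonyl carbon. C4 keeps its group in the product.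

Gaps of 1.0 kcal/mol or less are left uncalled; the two barriers have the same kind of zero: the separated molecules; the geometries come from B3LYP-D3(BJ)/def2-SVP for both levels; the kind of energy and the medium stay the same throughout: electronic energy, in the gas phase.

The 4-nitrophenyl member's barrier stands at 17.2 kcal/mol and the hydrogen member's at 19.6 kcal/mol at B3LYP-D3(BJ)/def2-SVP; the gap is 2.4 kcal/mol, and the lower barrier is the 4-nitrophenyl member's.

The barriers at ωB97M-V/def2-TZVP are 22.9 kcal/mol for the 4-nitrophenyl member and 23.3 kcal/mol for the hydrogen member; at 0.4 kcal/mol apart the two are too close to call.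

The 4-nitrophenyl member's barrier moves by +5.7 kcal/mol from B3LYP-D3(BJ)/def2-SVP to ωB97M-V/def2-TZVP, the hydrogen member's by +3.7 kcal/mol: the gap (the hydrogen member's barrier less the 4-nitrophenyl member's) goes from +2.4 kcal/mol to +0.4 kcal/mol and so moves by 2.0 kcal/mol.

Over 533 counted pairs, made of 315 reactions of this class, by size, the median move is 4.6 kcal/mol for a barrier and 0.6 kcal/mol for a gap, and eight gaps of ten move by 1.4 kcal/mol or less; of the 344 pairs whose gap is called at B3LYP-D3(BJ)/def2-SVP, the order at ωB97M-V/def2-TZVP is the same in 251, the reverse in 14 and too close to call in 79; this pair is among those counted.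

If a further pair of this class is in question, the gap at ωB97M-V/def2-TZVP is estimated as the gap at B3LYP-D3(BJ)/def2-SVP, plus or minus 1.4 kcal/mol in eight cases of ten; against a gap's 0.6 kcal/mol, a barrier's own median move is 4.6 kcal/mol: twice as much or more; how true either level is lies outside these numbers.

The gap of this pair moves by 2.0 kcal/mol, which lies beyond the 1.4 kcal/mol that covers eight cases of ten; the 4-nitrophenyl member has the lower barrier at B3LYP-D3(BJ)/def2-SVP; at ωB97M-V/def2-TZVP the two are too close to call.

How often such an estimate holds was counted on some computed cases of the class; for further cases it may hold less often.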